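What could the forecaster see? It saw the step as drawn, `c1c2c(sc(C[N:2](C3(COC3)C)CCC[CH2:1][Br:3])c2)ccc1>>s1c2ccccc2cc1C[N+:2]1(C2(COC2)C)CCC[CH2:1]1.[Br-:3]`, with the bonds that change, the level and the medium. It could see no number of the calculation. As drawn, the step is a displacement of bromide by an amine of the same chain, which closes a ring. In the reactant, N2 carries three carbon groups, and one of them is a chain of four carbons ending in C1, which bears Br3. The product holds a five-membered ring and a formal positive charge on nitrogen, beside a bromide anion. N2-C1 forms and C1-Br3 breaks.

What has to be known first? The height of the barrier. The forecaster reasoned that charge separation would be the main cost in the gas phase. It thought that the departing bromide could lean only on the nearby positive centre and on polarized hydrogens around it. Freezing a few chain rotations should cost less entropy than a comparable reaction between two separate molecules would. The tether should keep nitrogen, carbon and bromine from lying in a perfect line. The groups on nitrogen should add a little to the barrier, and the oxetane oxygen should slightly reduce the nucleophilicity of N2.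

What about the two bonds at the transition state? The forecaster argued that bromide must detach substantially before the ion pair gains electrostatic help in the gas phase. C1-Br3 should therefore be stretched well beyond its normal length. N2-C1 should be fairly advanced, though kept somewhat long by the ring constraint and the groups at nitrogen.

How high is the barrier in the calculation? Energies are gas-phase free energy (Grimme's treatment of low modes, at 298 K and 1 atm), counted from the starting minimum. Behind both energies and geometries stands OrbMol v2, which is a neural network potential. For this ring closure the computation yields a barrier of 28.8 kcal/mol. The blind guess of 24.0 kcal/mol for the barrier turned out 4.8 kcal/mol too low. The step as a whole has a reaction energy of 6.5 kcal/mol from the first minimum to the last, where the products lie together as an ion pair. A single starting conformer underlies the barrier.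

Next comes the transition state itself. GFN2-xTB supplied the Wiberg bond orders. The two changing bonds there show a bond order of 0.51 for C1-Br3 in the transition structure and a bond order of 0.36 for N2-C1. What do the lengths add? The breaking bond needs a reference, and the reactant supplies it with C1-Br3 of length 1.95 Å at the path's reactant end. Against it stands C1-Br3 measuring 2.56 Å at the saddle point. The forecast of 2.60 Å for C1-Br3 proved 0.04 Å too long. For the forming bond the reference lies on the other side, in the product, with N2-C1 measuring 1.54 Å at the path's product end. Against that stands N2-C1 measuring 2.00 Å in the transition state. The forecast of 2.07 Å for N2-C1 came out 0.07 Å too long. The potential imitates ωB97M-V/def2-TZVPD. The reaction energy is uphill only because nothing solvates the ions in the gas phase: in a polar solvent such a ring closure runs downhill, to the ammonium salt.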